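`C[C@H:7](c1ccoc1)[c:9]1[n:6][o:1][c:3](=O)[o:8]1`

Which groups sit on the atoms that react? C9 carries C7, and C7 carries a methyl group, a hydrogen and a furan ring. C3 carries a carbonyl oxygen outside the ring. The reactant holds a five-membered ring. That ring runs from C9 through N6, O1 and C3 to O8 and back to C9.

What has to be on the table before anything is claimed? The whole change as drawn: `C[C@H:7](c1ccoc1)[c:9]1[n:6][o:1][c:3](=O)[o:8]1>>C[C@H:7](c1ccoc1)[N:6]=[C:9]=[O:8].O=[C:3]=[O:1]`. The step drawn here, read from left to right, is a loss of carbon dioxide from a dioxazolone to an isocyanate (the Lossen type).

Which bonds must change? C7-N6 forms. C7-C9, N6-O1 and C3-O8 break. C9-O8 rises to a double bond, and O1-C3 rises to a double bond. The drawing leaves C3 and O1 in carbon dioxide and puts C7 on N6.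

What could be said from these structures alone? The forecaster reasoned that a stable heterocycle would resist being broken up. It reasoned that the weak nitrogen-oxygen bond would be the trigger. The forecaster argued that the carbon bearing the furan ring should migrate with some ease and lower the barrier. The forecaster expected a barrier somewhat below that of an unassisted nitrogen-oxygen homolysis. The forecaster expected a downhill step because a heterocycle with a weak nitrogen-oxygen bond would be traded for two molecules with very strong cumulated double bonds.

What must a number for the barrier state before it can be weighed? What follows is electronic energy at ωB97M-V/def2-TZVP on geometries from B3LYP-D3(BJ)/def2-SVP in the gas phase wherever nothing else is named, with each barrier counted from the reactant at its lowest located minimum.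

How high, then, is the saddle point? The calculation finds a 41.2 kcal/mol barrier in electronic energy above the reactant at its lowest located minimum at ωB97M-V/def2-TZVP//B3LYP-D3(BJ)/def2-SVP in the gas phase. The blind forecast of 30.0 kcal/mol for the barrier in electronic energy above the reactant at its lowest located minimum at ωB97M-V/def2-TZVP//B3LYP-D3(BJ)/def2-SVP in the gas phase lies 11.2 kcal/mol under the calculated value.

Is that figure tied to the method? On the geometries optimised at B3LYP-D3(BJ)/def2-SVP, the saddle point's and those of the minima on both sides, the barrier in electronic energy above the reactant at its lowest located minimum in the gas phase comes to 36.2 kcal/mol at B3LYP-D3(BJ)/def2-SVP, 47.1 kcal/mol at M06-2X/6-31G(d), 44.9 kcal/mol at M06-2X/def2-TZVP, 43.9 kcal/mol at PBE0-D3(BJ)/def2-SVP and 41.2 kcal/mol at ωB97M-V/def2-TZVP. Each of these can be set against the level that made the geometries. Taken one at a time, in electronic energy in the gas phase, the change from B3LYP-D3(BJ)/def2-SVP to M06-2X/6-31G(d)//B3LYP-D3(BJ)/def2-SVP raises the barrier, counted from the reactant at its lowest located minimum, by 10.9 kcal/mol. Next, in electronic energy in the gas phase, the change from B3LYP-D3(BJ)/def2-SVP to M06-2X/def2-TZVP//B3LYP-D3(BJ)/def2-SVP raises the barrier, counted from the reactant at its lowest located minimum, by 8.7 kcal/mol. And in electronic energy in the gas phase, the change from B3LYP-D3(BJ)/def2-SVP to PBE0-D3(BJ)/def2-SVP//B3LYP-D3(BJ)/def2-SVP raises the barrier, counted from the reactant at its lowest located minimum, by 7.7 kcal/mol.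

Once a continuum surrounds the molecule, where does the barrier go? Going from the gas phase to a conductor-like polarizable continuum model of acetonitrile at B3LYP-D3(BJ)/def2-SVP, in electronic energy, raises the barrier, counted from the reactant at its lowest located minimum, by 1.3 kcal/mol. Also, going from the gas phase to the SMD (solvation model based on density) continuum model of acetonitrile at B3LYP-D3(BJ)/def2-SVP, in electronic energy, raises the barrier, counted from the reactant at its lowest located minimum, by 1.2 kcal/mol. Then, going from the gas phase to a conductor-like polarizable continuum model of toluene at B3LYP-D3(BJ)/def2-SVP, in electronic energy, moves the barrier, counted from the reactant at its lowest located minimum, by 0.7 kcal/mol, which counts as about the same. Last, going from the gas phase to the SMD (solvation model based on density) continuum model of toluene at B3LYP-D3(BJ)/def2-SVP, in electronic energy, moves the barrier, counted from the reactant at its lowest located minimum, by 0.6 kcal/mol, which counts as about the same.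

Where does the step lead? The step has a reaction energy in electronic energy between the minima at the two ends of the path at ωB97M-V/def2-TZVP//B3LYP-D3(BJ)/def2-SVP in the gas phase that comes to -40.7 kcal/mol. The path shows a reaction energy in electronic energy between the minima at the two ends of the path at B3LYP-D3(BJ)/def2-SVP in the gas phase that comes to -45.5 kcal/mol. The calculation then reports a reaction energy in electronic energy between the separate, relaxed molecules of the two sides at ωB97M-V/def2-TZVP//B3LYP-D3(BJ)/def2-SVP in the gas phase that comes to -37.1 kcal/mol. The blind forecast of -42.0 kcal/mol for the reaction energy in electronic energy between the separate, relaxed molecules of the two sides at ωB97M-V/def2-TZVP//B3LYP-D3(BJ)/def2-SVP in the gas phase lies 4.9 kcal/mol under the calculated value.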